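Exam question: for the step `C[C:5]1=[C:6](Br)[CH2:3][C:4](=[O:8])[CH2:1]1>>C[C:5]([C:6](Br)=[CH2:3])=[CH2:1].[C-:4]#[O+:8]`, what does the path look like from the reactant end to the product end, and how high is its barrier?

The bonds to be broken are C3-C4 and C1-C4, the two ring bonds of the carbonyl carbon C4. No bond has to be made between atoms that start apart: every pair bonded on the right of the arrow is already bonded on the left. What changes elsewhere is the order of bonds that stay. C3-C6 rises to a double bond, and so does C5-C1, while C6-C5 drops to a single bond. C4-O8 goes from the double bond of the ketone to the triple bond drawn for carbon monoxide, `[C-]#[O+]`.

The step drawn here, read from left to right, is a cheletropic loss of carbon monoxide from a cyclic ketone to a diene.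

The reactant `C[C:5]1=[C:6](Br)[CH2:3][C:4](=[O:8])[CH2:1]1` is a five-membered ring. Its carbonyl carbon stands between two methylene carbons. The ring double bond joins C5, which bears the methyl group, to C6, which bears bromine. C1 is attached to C5 and C3 to C6, so the two methylene carbons have different neighbours and the two bonds to C4 are unlike as drawn. In the diene `[CH2:1]=[C:5](C)[C:6](=[CH2:3])Br`, C1 and C3 are the two methylene ends, with C5 and C6 between them.

Three things are open. Where on the path does the transition state lie? How high is it? Do C3-C4 and C1-C4 change together or one after the other?

For the numbers that answer these, energies are given in electronic energy at B3LYP-D3(BJ)/def2-SVP in the gas phase, unless something else is named, and a barrier is counted from the minimum at the reactant end of the path. Likewise, the bond orders are of Wiberg's kind, in the IAO basis.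

Take the ring bonds at C4 on the climb: their lengths and bond orders are the quantities to read. At 26% of the stretch of the path in which the bonds change the electronic energy at B3LYP-D3(BJ)/def2-SVP in the gas phase is 41.9 kcal/mol above the minimum at the reactant end of the path, with C3-C4 at 1.84 Å (bond order 0.75), C1-C4 at 1.84 Å (0.75).

Next comes the top of the path, the saddle point between the ketone and the two products. The transition state lies at 52% of the stretch of the path in which the bonds change. Put in terms of the bonds, judged by how far the bond changes have come, the transition state is central.

The second question is the height of this saddle point. The calculation gives a 56.1 kcal/mol barrier in electronic energy above the minimum at the reactant end of the path at B3LYP-D3(BJ)/def2-SVP in the gas phase. Right beside it stands a 58.1 kcal/mol barrier in electronic energy above the minimum at the reactant end of the path at ωB97M-V/def2-TZVP//B3LYP-D3(BJ)/def2-SVP in the gas phase.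

The third question goes back to the two ring bonds at the carbonyl carbon, each of which has a midpoint of its own on the path. C3-C4 is half changed at 47% of the stretch of the path in which the bonds change, and C1-C4 is half changed at 46% of that stretch. At the saddle point itself, C1-C4 and C3-C4 are about equally far along at the transition state. Along the path C1-C4 and C3-C4 change together. For the step as a whole, along the path the bonds change in one stage.

Past the saddle point, how much is left of the two ring bonds at C4, and how much energy is still to come off?

At 75% of the stretch of the path in which the bonds change the electronic energy at B3LYP-D3(BJ)/def2-SVP in the gas phase is 49.0 kcal/mol above the minimum at the reactant end of the path, with C3-C4 at 2.38 Å (bond order 0.15), C1-C4 at 2.39 Å (0.15). At 75% of that stretch the path is not yet at its end: the energy there lies 18.0 kcal/mol above the minimum at the product end of the path. The calculation finds a reaction energy in electronic energy between the minima at the two ends of the path at B3LYP-D3(BJ)/def2-SVP in the gas phase that comes to 31.0 kcal/mol. On the same geometries the more reliable ωB97M-V/def2-TZVP gives this step a reaction energy of +26.3 kcal/mol.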